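`Br[c:3]1[cH:6][cH:5]o[cH:7]1.c1csc([CH:4]=[O:8])c1`

Two bonds have to be made: C5-C4 forms and C7-O8 forms. They join `Brc1ccoc1` and `O=Cc1cccs1` into `BrC1=C[C@H]2O[C@@H]1O[C@H]2c1cccs1`. With labels the step is `Br[c:3]1[cH:6][cH:5]o[cH:7]1.c1csc([CH:4]=[O:8])c1>>Br[C:3]1=[CH:6][C@H:5]2O[C@@H:7]1[O:8][C@H:4]2c1cccs1`.

Which atoms of each molecule take part? The bromofuran gives C5, C6, C3 and C7, the four carbon atoms of its ring, with the bromine atom on C3. The aldehyde gives C4 and O8, and C4 bears the thienyl group.

What becomes of the bonds in between? C5-C6 drops to a single bond and C3-C7 drops to a single bond. C6-C3 rises to a double bond. C4-O8 drops to a single bond.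

What shape does the saddle point have? The reacting atoms form a ring of six atoms there, and the arrangement is endo. The saddle point and the minima on both sides were optimised at B3LYP-D3(BJ)/def2-SVP in the gas phase; each other level is a single point on those structures.

How high is the barrier at the level of the geometry? As a convention, what follows is electronic energy at B3LYP-D3(BJ)/def2-SVP in the gas phase wherever nothing else is named, with each barrier counted from the separated molecules. The calculation finds a barrier in electronic energy above the separated molecules at B3LYP-D3(BJ)/def2-SVP in the gas phase that comes to 25.9 kcal/mol.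

What do the other levels give for this barrier? With the other basis set comes a barrier in electronic energy above the separated molecules at B3LYP-D3(BJ)/6-31G(d)//B3LYP-D3(BJ)/def2-SVP in the gas phase that comes to 25.0 kcal/mol. Next stands a barrier in electronic energy above the separated molecules at PBE0-D3(BJ)/def2-SVP//B3LYP-D3(BJ)/def2-SVP in the gas phase that comes to 21.7 kcal/mol. The remaining level has a barrier in electronic energy above the separated molecules at ωB97M-V/def2-TZVP//B3LYP-D3(BJ)/def2-SVP in the gas phase that comes to 26.5 kcal/mol.

Where does the product lie against the two separate molecules? The geometry's own level yields a reaction energy of 8.3 kcal/mol in electronic energy between the separate, relaxed molecules of the two sides at B3LYP-D3(BJ)/def2-SVP in the gas phase. The single points give a reaction energy of 6.6 kcal/mol in electronic energy between the separate, relaxed molecules of the two sides at B3LYP-D3(BJ)/6-31G(d)//B3LYP-D3(BJ)/def2-SVP in the gas phase, and then a reaction energy of 0.2 kcal/mol in electronic energy between the separate, relaxed molecules of the two sides at PBE0-D3(BJ)/def2-SVP//B3LYP-D3(BJ)/def2-SVP in the gas phase. The remaining level returns a reaction energy of 3.1 kcal/mol in electronic energy between the separate, relaxed molecules of the two sides at ωB97M-V/def2-TZVP//B3LYP-D3(BJ)/def2-SVP in the gas phase.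

How far does each barrier stand from that of the geometry's own level? Going from B3LYP-D3(BJ)/def2-SVP to B3LYP-D3(BJ)/6-31G(d)//B3LYP-D3(BJ)/def2-SVP, in electronic energy in the gas phase, moves the barrier, counted from the separated molecules, by 0.9 kcal/mol, which counts as about the same. Going from B3LYP-D3(BJ)/def2-SVP to PBE0-D3(BJ)/def2-SVP//B3LYP-D3(BJ)/def2-SVP, in electronic energy in the gas phase, lowers the barrier, counted from the separated molecules, by 4.2 kcal/mol. Going from B3LYP-D3(BJ)/def2-SVP to ωB97M-V/def2-TZVP//B3LYP-D3(BJ)/def2-SVP, in electronic energy in the gas phase, moves the barrier, counted from the separated molecules, by 0.6 kcal/mol, which counts as about the same.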